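`C/N=[C:1](\O)[C:3]([OH:4])=[C:2](C)C`

The bonds to be made and broken here all run among C1, C2 and C3 of `C/N=[C:1](\O)[C:3]([OH:4])=[C:2](C)C>>[H]/[O+:4]=[C-:3]/[C:2](C)(C)/[C:1](O)=N/C`. In this step a carbon-carbon bond forms, a carbon-carbon bond breaks, a carbon-oxygen single bond becomes a double bond and a carbon-carbon double bond becomes a single bond; the steps of its class, steps that start from one molecule, taken from a public data set and computed anew, all share this pattern of bonds between the same elements. The sorting looks at the changing bonds and at which of them share an atom, at nothing beyond in the molecule; the members hold up to 10 non-hydrogen atoms. The reactant is an open chain with no ring and no formal charge. Its enol part has C3 bearing the hydroxyl group of O4 and a double bond to C2, and C2 bearing two methyl groups. The remaining bond of C3 goes to C1, the carbon of an imidic acid unit, which bears a hydroxyl group of its own and a double bond to a nitrogen with a methyl group on it. C1 is the atom shared by the bond that forms and the bond that breaks: C1-C3 breaks and C1-C2 forms, so the imidic acid unit passes from C3 to C2. C3-O4 rises to a double bond and C3-C2 drops to a single bond. At the saddle point C1, C2 and C3 form a three-membered ring, with O4 outside it. In the product C2 bears four carbons, C1, C3 and the two methyl carbons. O4 bears a hydrogen and a positive charge, and C3 bears a negative charge and has two neighbours, O4 and C2. On geometries from B3LYP-D3(BJ)/def2-SVP throughout: electronic energies in the gas phase, with barriers from the minimum at the reactant end of the path. 73.2 kcal/mol at B3LYP/def2-SVP, 72.7 kcal/mol at B3LYP-D3(BJ)/def2-SVP: this step's barrier moves by -0.5 kcal/mol between the two. Eight of ten of the 73 steps of its class computed alike show a move between -0.9 kcal/mol and +0.3 kcal/mol, with a median of -0.4 kcal/mol: this step lies inside that span. A small median move, -0.4 kcal/mol: what counts on a next step of this class computed alike is the allowance, 0.7 kcal/mol around the barrier at B3LYP/def2-SVP with the median added: it held in eight of ten or more of these steps. If nothing is added, this step's barrier at B3LYP/def2-SVP is 0.5 kcal/mol off the one at B3LYP-D3(BJ)/def2-SVP; once the median is added the distance is 0.1 kcal/mol (the sum: 72.8 kcal/mol): within the allowance. This step belongs to the 73 steps counted.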